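`COC[C:3]#[N+:2][N-:7]C.C/[CH:6]=[N:5]/C`

The ring of five reacting atoms, C3, N2, N7, C6 and N5, is where this step is read: `COC[C:3]#[N+:2][N-:7]C.C/[CH:6]=[N:5]/C>>COC[C:3]1=[N:2][N:7](C)[C@@H:6](C)[N:5]1C`. The step drawn here, read from left to right, is a 1,3-dipolar cycloaddition of a nitrile imine to an imine. On the left, the open chain through C3, N2 and N7 carries a formal plus charge on N2 and a formal minus charge on N7; C3 bears a methoxymethyl group and N7 a methyl group. The imine brings C6, with its methyl group and hydrogen, and N5, with its methyl group. Two bonds form, C3-N5 and N7-C6, and the drawn product is a neutral five-membered ring. N5-C6 drops to a single bond, and C3-N2 goes from drawn triple to drawn double. How high does the saddle point of this ring closure stand above the two molecules? How many numbers can that height take, and which kind of energy belongs to each?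

A convention comes first: unless something else is named, barriers are counted from the separated molecules and given in electronic energy, in the gas phase, at ωB97M-V/def2-TZVP//B3LYP-D3(BJ)/def2-SVP. The calculation gives a barrier of 3.9 kcal/mol above the separated molecules, in electronic energy at ωB97M-V/def2-TZVP//B3LYP-D3(BJ)/def2-SVP in the gas phase. The next correction places the saddle point at a barrier of 4.9 kcal/mol above the separated molecules, in electronic energy with zero-point energy at ωB97M-V/def2-TZVP//B3LYP-D3(BJ)/def2-SVP in the gas phase. The next kind of energy shows a barrier of 4.5 kcal/mol above the separated molecules, in enthalpy at ωB97M-V/def2-TZVP//B3LYP-D3(BJ)/def2-SVP in the gas phase. Going from electronic energy to enthalpy at B3LYP-D3(BJ)/def2-SVP in the gas phase moves the barrier, counted from the separated molecules, by 0.6 kcal/mol: the two values count as about the same.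

The free energy of activation is the difference in Gibbs free energy between the saddle point and the starting molecules at a stated temperature and standard state, the quantity that enters the rate constant. For this saddle point the first such value is a barrier of 17.4 kcal/mol above the separated molecules, in free energy (harmonic, 1 atm) at ωB97M-V/def2-TZVP//B3LYP-D3(BJ)/def2-SVP in the gas phase. Going from electronic energy to free energy (harmonic, 1 atm) at B3LYP-D3(BJ)/def2-SVP in the gas phase raises the barrier, counted from the separated molecules, by 13.5 kcal/mol. A different treatment of the low modes leads to a barrier of 17.9 kcal/mol above the separated molecules, in free energy (low modes after Grimme, 1 atm) at ωB97M-V/def2-TZVP//B3LYP-D3(BJ)/def2-SVP in the gas phase. The standard state is the remaining setting, and the harmonic value there is a barrier of 15.5 kcal/mol above the separated molecules, in free energy (harmonic, 1 M) at ωB97M-V/def2-TZVP//B3LYP-D3(BJ)/def2-SVP in the gas phase. With both settings changed, the saddle point stands at a barrier of 16.0 kcal/mol above the separated molecules, in free energy (low modes after Grimme, 1 M) at ωB97M-V/def2-TZVP//B3LYP-D3(BJ)/def2-SVP in the gas phase. Going from electronic energy to free energy (low modes after Grimme, 1 M) at B3LYP-D3(BJ)/def2-SVP in the gas phase raises the barrier, counted from the separated molecules, by 12.1 kcal/mol.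

The step ends in a -61.1 kcal/mol reaction energy between the minima at the two ends of the path, in electronic energy at ωB97M-V/def2-TZVP//B3LYP-D3(BJ)/def2-SVP in the gas phase. The path also has a -54.6 kcal/mol reaction energy between the minima at the two ends of the path, in electronic energy at B3LYP-D3(BJ)/def2-SVP in the gas phase.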